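Question: for the step `C[N+:5](O)([O-:9])[CH3:3]>>C[N:5](O)[O:9][CH3:3]`, how far and which way is the barrier corrected between two kinds of energy, and what margin does a further step of its class need? In the reactant `C[N+:5]([CH3:3])([O-:9])O`, N5 bears four groups as drawn: the methyl group of C3, a second methyl group, a hydroxyl group and the oxido oxygen O9. The class of this step gathers steps that start from one molecule, drawn from a public data set and recomputed at one level, in each of which, as here, a carbon-oxygen bond forms and a carbon-nitrogen bond breaks. Membership goes by the changing bonds and by which of them share an atom, not by what else the molecule bears; the largest member has 10 non-hydrogen atoms.

The reactant is one neutral molecule with two formal charges, plus on N5 and minus on O9. N5 and O9 are directly bonded, so these charges stand on neighbouring atoms. C3 is a methyl carbon whose sole bond to a non-hydrogen atom is C3-N5, and O9 has N5 as its single neighbour. In the same step, C3-N5 breaks and C3-O9 forms, so both changing bonds share C3. At the saddle point, the reacting atoms C3, N5 and O9 form a ring of three atoms. The new bond of the product `[CH3:3][O:9][N:5](C)O` is C3-O9: O9 now bears the methyl group of C3 as well as N5, N5 now bears three groups, and the drawn product is free of formal charges.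

Both barriers count from the minimum at the reactant end of the path, at B3LYP-D3(BJ)/def2-SVP in the gas phase, with geometries and harmonic frequencies of that level; in this class one molecule passes through the saddle point. The energy that vibrations keep at absolute zero, the zero-point energy, differs between starting point and saddle point: that difference is added to the electronic barrier. This step's barrier is 66.8 kcal/mol in electronic energy and 64.5 kcal/mol with zero-point energy: a correction of -2.3 kcal/mol. The class is counted over 137 steps: their median correction is -2.1 kcal/mol, and four in five of them fall between -2.7 kcal/mol and -0.9 kcal/mol; the step told here lies inside that range. With only the electronic barrier of a further step in hand: take off 2.1 kcal/mol, keep 1.2 kcal/mol as margin; at least four of five counted steps lay inside. Tried on this step: 66.8 kcal/mol with 2.1 kcal/mol taken off comes to 64.7 kcal/mol; the calculation gives 64.5 kcal/mol: 0.2 kcal/mol off, inside the margin.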